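The reactant is an open chain: an imine end with hydrogen on its nitrogen, a carbon bearing a methyl group, an amine nitrogen, and a carbon that carries a hydroxyl group and two methyl groups.

`[H]/[N:5]=[CH:6]/C(C)N[C:3](O)([CH3:1])[CH3:8]>>CC(N[C:3](O)=[CH2:1])[CH:6]([NH2:5])[CH3:8]`

As drawn, C8-C6 and N5-H1 form, while C3-C8 and C1-H1 break. The product holds an enol unit and a primary amine.

The IAO charges on the named atoms, at B3LYP-D3(BJ)/def2-SVP, in e, each at the reactant end of the path, at the transition state and at the product end: C8 -0.41, -0.57, -0.40; C3 0.34, 0.42, 0.31; C1 -0.40, -0.44, -0.50; H1 0.14, 0.20, 0.23; N5 -0.43, -0.59, -0.55; C6 0.04, 0.03, 0.01.

C8 is the methyl carbon that leaves the hydroxyl-bearing carbon and ends on the former imine carbon. In the calculation, C8 is more negative at the transition state than at either end of the path: by 0.16 e than at the reactant end, by 0.17 e than at the product end.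

N5 is the imine nitrogen, which becomes the nitrogen of the amino group. Along the computed path, on the way to the transition state N5 and C8 have become more negative by 0.16 e and 0.16 e: the two largest such shifts among the named atoms.

The Wiberg bond orders (IAO basis, at B3LYP-D3(BJ)/def2-SVP) of the bonds that change, again at the reactant end of the path, the transition state and the product end: C8-C6 0.00, 0.52, 1.00; N5-H1 0.00, 0.12, 0.92; C3-C8 0.98, 0.22, 0.00; C1-H1 0.95, 0.81, 0.00; C3-C1 0.99, 1.07, 1.70; C6-N5 1.97, 1.52, 1.02.

C3-C8 joins the migrating methyl group to the carbon with the hydroxyl group, and N5-H1 is the new bond from nitrogen to the hydrogen of the other methyl group. By these orders, among the bonds that form or break the one furthest along at the transition state is C3-C8, which breaks, at 78% of its change in bond order; the one least far along is N5-H1, which forms, at 12%.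

A synchronicity of 1 would mean that the bonds that form or break (C8-C6, N5-H1, C3-C8 and C1-H1) have all gone through the same share of their change in bond order at the transition state; it is 0.57, and the bonds that only change their order are not counted in it.

Added up over the changing bonds that end at one atom, the Wiberg orders at the reactant end of the path, at the transition state and at the product end come to: C8 (C8-C6 and C3-C8): 0.98, 0.74, 1.00, lowest at the transition state; N5 (N5-H1 and C6-N5): 1.97, 1.64, 1.94, lowest at the transition state.

Lowest at the transition state, by 0.10 or more against both ends, in 95, neither lowest nor highest by that much in 5, highest in 0: that is how the sum of the orders of an atom's changing bonds stands in every 100 named atoms, in the steps computed for this set as this one was, that have two or more such bonds and are more negative at the transition state than at either end of the path; C8 is among the 95 with the lowest sum at the transition state.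

The reacting atoms form a ring of six atoms at the transition state, and for this methyl and hydrogen transfer the calculation finds a barrier in electronic energy above the minimum at the reactant end of the path at ωB97M-V/def2-TZVP//B3LYP-D3(BJ)/def2-SVP in the gas phase that comes to 78.7 kcal/mol.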